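In `[H]/[N:5]=[CH:7]\C.C[C:6](N)=[O:9]>>C[C@@:6]1(N)[O:9][C@H:7](C)[NH:5]1` a methyl group stands on each of the two carbons that react, C7 and C6. A carbon-nitrogen bond forms, a carbon-oxygen bond forms, a carbon-nitrogen double bond becomes a single bond and a carbon-oxygen double bond becomes a single bond: this pattern the step shares with the other members of its class, steps that start from two molecules, all from a public data set, all recomputed alike. In the steps of one class the same bonds change and the same ones share an atom; the members have at most 9 non-hydrogen atoms.

What does each molecule bring? The first is ethanimine, `[H]/[N:5]=[CH:7]\C`: C7 bears the methyl group and one hydrogen and is double-bonded to N5, which bears one hydrogen. The second is acetamide, `C[C:6](N)=[O:9]`: C6 bears the methyl group and an amino group and is double-bonded to O9.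

Which atoms join? C6-N5 is a new bond from the imine nitrogen to the amide carbon, and O9-C7 is a new bond from the amide oxygen to the imine carbon. C6-O9 drops to a single bond, and C7-N5 drops to a single bond.

What shape do the reacting atoms take at the saddle point? There C6, O9, C7 and N5 form a ring of four atoms.

What is new in the product? The molecule `C[C@@H:7]1[NH:5][C@:6](C)(N)[O:9]1` has a four-membered ring in which two carbons alternate with the oxygen and the nitrogen. C6 now bears O9 and N5 beside its methyl and amino groups, and C7 bears O9 and N5 beside its methyl group and hydrogen.

On geometries from B3LYP-D3(BJ)/def2-SVP throughout: electronic energies in the gas phase, with barriers from the separated molecules. From B3LYP/def2-SVP to B3LYP-D3(BJ)/def2-SVP this step's barrier goes from 47.2 kcal/mol to 42.5 kcal/mol: by -4.7 kcal/mol. Its class, 88 steps computed alike, has a median of -4.7 kcal/mol for that change, with eight of ten from -5.9 kcal/mol to -3.9 kcal/mol: this step lies inside that span. What carries over to a next step computed alike is the barrier at B3LYP/def2-SVP plus the class's median, with an allowance of 1.2 kcal/mol, as an estimate of the barrier at B3LYP-D3(BJ)/def2-SVP: eight of ten or more of the counted steps lay inside. This step's own barriers, 47.2 kcal/mol at B3LYP/def2-SVP and 42.5 kcal/mol at B3LYP-D3(BJ)/def2-SVP, differ by 4.7 kcal/mol; once the median is added the distance is 0.0 kcal/mol (the sum: 42.5 kcal/mol): within the allowance. This step is itself among the 88 steps counted.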